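The bonds to be made and broken are read from the labelled atoms of the reaction `CC(C)(C)/[N:5]=[C:7](\C)[O:2][C:8](C)=O>>CC(C)(C)[N:5]([C:8](C)=O)[C:7](C)=[O:2]`. The step drawn here, read from left to right, is a Mumm rearrangement. One bond must form, N5-C8, and one must break, O2-C8. Both end at C8, the carbonyl carbon of an acetyl group, which keeps its methyl group and its carbonyl oxygen throughout and exchanges O2 for N5 as its partner. Two further bonds change their order: C7-O2 rises to a double bond, and C7-N5 drops to a single bond. The reactant is a neutral open chain with no ring in it. Its backbone runs from the tert-butyl group through N5, C7 and O2 to C8. N5 bears the tert-butyl group and no hydrogen, and it is doubly bonded to C7. C7 carries a methyl group and is singly bonded to O2. O2 bridges C7 and C8, with no further substituent. N5 and O2 are both attached to C7, so the atom that gains C8 and the atom that gives it up are separated by one carbon. The tert-butyl group and the two methyl groups on C7 and C8 stay in place, and no hydrogen atom changes its position. The product is an isomer of the reactant, an imide with two acetyl groups on one nitrogen: N5 now bears three carbons, the tert-butyl carbon, C7 and C8, and O2 is the carbonyl oxygen of C7. The geometries come from B3LYP-D3(BJ)/def2-SVP; the barriers, electronic energies in the gas phase, count from the reactant at its lowest located minimum. Between M06-2X/def2-TZVP and ωB97M-V/def2-TZVP this step's barrier moves by -2.4 kcal/mol: from 20.2 kcal/mol to 17.8 kcal/mol. The class's own record, 39 steps computed alike: a median move of -2.5 kcal/mol, eight of ten from -2.9 kcal/mol to -2.1 kcal/mol: this step lies inside that span. What to allow for on a next step of this class computed alike: 0.4 kcal/mol around the barrier at M06-2X/def2-TZVP with the class's median added, as in eight of ten or more of these steps. Held against this step: the sum, 17.7 kcal/mol, lies 0.1 kcal/mol from the barrier at ωB97M-V/def2-TZVP, 17.8 kcal/mol: inside the allowance.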